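On the left of `O=[S@@:8](c1ccccc1)[O:1][CH2:6][C:4]#[C:3]c1ccco1>>O=[S:8](c1ccccc1)(=[O:1])[C:3](c1ccco1)=[C:4]=[CH2:6]`, sulfur S8 carries a phenyl ring, a doubly bonded oxygen and the singly bonded oxygen O1, and it is drawn as a stereocentre. O1 is bonded to the methylene carbon C6, and C6 is bonded to the alkyne carbon C4; the other alkyne carbon, C3, bears a furan ring, attached through the ring carbon next to the furan oxygen. As drawn, from left to right, this step is a [2,3] rearrangement of a propargyl sulfinate to an allenyl sulfone.

The reactant, `O=[S@:8]([O:1][CH2:6][C:4]#[C:3]c1ccco1)c1ccccc1`, is an open-chain ester in which O1 links the sulfur centre to the propargyl chain. The product, `[CH2:6]=[C:4]=[C:3](c1ccco1)[S:8](=O)(=[O:1])c1ccccc1`, has a sulfur centre bonded to two oxygens, the phenyl ring and C3, and its carbon chain is an allene. On the product side, C3-S8 is a new bond, joining sulfur directly to the carbon that bears the furan ring. C6-O1 is gone, and C6 has no oxygen partner in the product. O1-S8 rises to a double bond, and the sulfur of the product bears no stereo mark. C3-C4, a triple bond in the reactant, is a double bond in the product. C4-C6 rises to a double bond, which leaves C6 as a terminal methylene and C4 as the central allene carbon, with a double bond on each side. C3, at the other end of the allene, carries the furan ring and the sulfonyl group. At the transition state, the reacting atoms S8, O1, C6, C4 and C3 form a ring of five atoms.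

A reaction energy is the difference between the reactant and the product, each at its lowest located minimum; electronic energies in the gas phase are used throughout; the geometries come from B3LYP-D3(BJ)/def2-SVP and stay the same at both levels. For this step the calculation gives a reaction energy of 1.5 kcal/mol at B3LYP-D3(BJ)/def2-SVP and of -10.8 kcal/mol at ωB97M-V/def2-TZVP: a shift of -12.3 kcal/mol; the reaction energy's sign turns between the two levels. For this class (85 counted steps), the shift has its median at -12.5 kcal/mol; -13.7 kcal/mol to -11.4 kcal/mol holds eight of ten; among those counted, this step lies inside that span. As to a further step of the class, take 12.5 kcal/mol off its reaction energy at B3LYP-D3(BJ)/def2-SVP to estimate the one at ωB97M-V/def2-TZVP, usually to within 1.2 kcal/mol (how far that span reaches from its median); that margin is on the change of level alone. Applied to this step, the rule turns 1.5 kcal/mol into -11.0 kcal/mol (less 12.5 kcal/mol); the calculation at ωB97M-V/def2-TZVP has -10.8 kcal/mol; the difference, 0.2 kcal/mol, is inside the margin; if the 12.5 kcal/mol is left out, the gap comes to 12.3 kcal/mol.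

How often such an estimate holds was counted on some computed cases of the class; for further cases it may hold less often.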